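`N#C/[CH:1]=[CH:7]\[CH:8]=[CH2:2].N#C[C:4]#[CH:6]`

Which bonds have to be made and broken, C2-C6 and C1-C4 among them? Take the reaction as drawn: `N#C/[CH:1]=[CH:7]\[CH:8]=[CH2:2].N#C[C:4]#[CH:6]>>N#C[C@H:1]1[CH:7]=[CH:8][CH2:2][CH:6]=[C:4]1C#N`. As drawn, from left to right, this step is a Diels-Alder reaction with an alkyne as the dienophile. What do you have on the left? The diene is an open chain of four carbons in the order C1, C7, C8, C2, with double bonds at C7-C1 and C2-C8. C2 is a methylene end, and C1 carries a cyano group and one hydrogen. The dienophile is a short alkyne: its triple bond C6-C4 joins C4, which carries a cyano group, to C6, which carries one hydrogen. And on the right? You have one molecule, a six-membered ring of C1, C7, C8, C2, C6 and C4. What is new? C2-C6 forms, and C1-C4 forms. What is gone? No pair of atoms comes apart, but C7-C1 drops to a single bond, C2-C8 drops to a single bond, and C6-C4 drops from a triple to a double bond. C8-C7, a single bond on the left, rises to a double bond. What do you find at the reacting atoms on the right? C1 is a stereocentre with a cyano group and one hydrogen, and the neighbouring ring atom C4 carries the other cyano group. C2 stands in the ring as a methylene group. The geometries come from B3LYP-D3(BJ)/def2-SVP and stay the same at both levels; electronic energies in the gas phase are used throughout; by reaction energy is meant the difference between the separate, relaxed molecules of the two sides. This step's reaction energy is -58.8 kcal/mol at B3LYP-D3(BJ)/def2-SVP and -52.6 kcal/mol at B3LYP-D3(BJ)/def2-TZVP; that is a shift of +6.2 kcal/mol. Over 121 counted steps of this class, the shift has a median of +5.7 kcal/mol, eight of ten from +4.9 kcal/mol to +8.3 kcal/mol; this step, one of those counted, lies inside that span. For a further step in this class, the class's rule gives its reaction energy at B3LYP-D3(BJ)/def2-TZVP as the one at B3LYP-D3(BJ)/def2-SVP plus 5.7 kcal/mol, usually to within 2.6 kcal/mol, as far as that span reaches from the median; the margin is on the shift between the two levels alone, not on how accurate either level is. Worked on this step, -58.8 kcal/mol plus 5.7 kcal/mol makes -53.1 kcal/mol; the calculation at B3LYP-D3(BJ)/def2-TZVP has -52.6 kcal/mol; the difference, 0.5 kcal/mol, is inside the margin.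

How often such an estimate holds was counted on some computed cases of the class; for further cases it may hold less often.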